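A: Start with the drawings. In the amino member, `N[C:1](=O)[CH:5](N)[C:4](N)=[O:6]`, C5 carries an amino group, a hydrogen and the two carbonyl carbons C1 and C4. C4 holds an amino group and the oxygen O6, and C1 holds its own oxygen and a second amide amino group. In the hydrogen member, `N[C:4](=[O:6])[CH:5](N)[CH:1]=O`, a hydrogen replaces the amino group on C1.

B: And which bonds change?

A: C1-O6 forms and C1-C5 breaks, while C4-C5 rises to a double bond and C4-O6 drops to a single bond. The reacting atoms form a ring of four atoms at the transition state. The products are `N/C=C(\N)OC(N)=O` and `N/C=C(\N)OC=O`.

B: So the varied group sits on an atom that both gains a bond and loses one. What would one expect from the structures alone?

A: The forecaster pictured the approach of O6 to C1 as a nucleophilic attack on a carbonyl carbon, and it reasoned that the barrier should depend on how electrophilic C1 is. It thought that a formyl carbon would be the most electrophilic kind. It expected an amino group on C1 to push its lone pair into the carbonyl and to resist pyramidalisation. The forecaster judged the leaving side to be the same in both members. It concluded that the hydrogen member would have the lower barrier, and it put a definite figure on the gap. For the energies, unless something else is named, an energy here is an electronic energy at ωB97M-V/def2-TZVP on geometries from B3LYP-D3(BJ)/def2-SVP in the gas phase, and a barrier is counted from the minimum at the reactant end of the path. On the ordering of the two members, the blind forecast that the hydrogen member would have the lower barrier holds: the barrier in electronic energy above the minimum at the reactant end of the path at ωB97M-V/def2-TZVP//B3LYP-D3(BJ)/def2-SVP in the gas phase for the amino member, 71.1 kcal/mol, is higher than that for the hydrogen member, 55.7 kcal/mol. The blind forecast of 6.0 kcal/mol for the gap by which the hydrogen member would lie below the other, both barriers taken in electronic energy above the minimum at the reactant end of the path at ωB97M-V/def2-TZVP//B3LYP-D3(BJ)/def2-SVP in the gas phase, came out 9.4 kcal/mol too small. With the amino group in place of the hydrogen on C1, the barrier in electronic energy above the minimum at the reactant end of the path at ωB97M-V/def2-TZVP//B3LYP-D3(BJ)/def2-SVP in the gas phase of the amino member lies 15.4 kcal/mol above that of the hydrogen member.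

B: Now the transition states. How far have the bonds come in each?

A: The bond orders are of Wiberg's kind, in the IAO basis and the charges are IAO charges, at B3LYP-D3(BJ)/def2-SVP. The two members are about the same in the mean share of their change in bond order that the two forming and breaking bonds have made, the charge on O6 and the synchronicity, all at the transition state. The transition state is central in both members.

B: The varied group stands on C1. What charge does that atom carry at the saddle point?

A: The charge on C1 at the transition state of the hydrogen member, 0.32 e, is more negative than that at the transition state of the amino member, 0.52 e. At the carbon that C1 leaves, the amino member has C5 with a charge of -0.24 e at the transition state of the amino member, and the hydrogen member has C5 with a charge of -0.22 e at the transition state of the hydrogen member.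

B: Where does each step end?

A: The reaction energy in electronic energy between the minima at the two ends of the path at ωB97M-V/def2-TZVP//B3LYP-D3(BJ)/def2-SVP in the gas phase for the hydrogen member, 20.6 kcal/mol, is lower than that for the amino member, 27.9 kcal/mol.

B: And what does the method behind the geometries give for the two barriers?

A: For the hydrogen member, the calculation comes to a barrier for the hydrogen member of 54.1 kcal/mol in electronic energy above the minimum at the reactant end of the path at B3LYP-D3(BJ)/def2-SVP in the gas phase. For the amino member, it comes to a barrier for the amino member of 71.0 kcal/mol in electronic energy above the minimum at the reactant end of the path at B3LYP-D3(BJ)/def2-SVP in the gas phase.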